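Read the groups at the reacting atoms straight off the drawing: `[CH3:9][OH:3].FC(F)(F)[C:6](c1ccccn1)=[O:1]>>[CH2:9]=[O:3].FC(F)(F)[C@H:6](c1ccccn1)[OH:1]`. The step drawn here, read from left to right, is an uncatalysed transfer of two hydrogens from an alcohol to a carbonyl group.

The alcohol is methanol, `[CH3:9][OH:3]`. Its reacting carbon, C9, bears O3, the hydrogen H9 and two other hydrogens, and O3 bears H3. Methanol has no other carbon and no other group, so these are all the neighbours that C9 and O3 have.

The carbonyl partner is the ketone `[O:1]=[C:6](c1ccccn1)C(F)(F)F`. Its carbonyl carbon, C6, is double-bonded to O1 and bears two groups: a trifluoromethyl group and a pyridine ring. C6 has no hydrogen as drawn, and O1 is bonded to C6 alone. The three fluorines all sit on one carbon, and that carbon is joined directly to C6. The ring has six members, one of them a nitrogen. The ring carbon next to that nitrogen carries C6, so the nitrogen stands two bonds away from C6.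

Two bonds break: H9-C9 breaks and O3-H3 breaks. Two bonds form: H9-C6 forms and H3-O1 forms. H9 is bonded to carbon on both sides of the arrow, to C9 on the left and to C6 on the right. H3 is bonded to oxygen on both sides, to O3 on the left and to O1 on the right. C9-O3 rises to a double bond, and C6-O1 drops to a single bond. The trifluoromethyl group and the pyridine ring have no bond on the list of changes.

New on the right are formaldehyde, `C=O`, and the alcohol `[OH:1][C@@H:6](c1ccccn1)C(F)(F)F`, whose C6 now carries four different groups and is drawn with one configuration.

Both barriers count from the separated molecules, at B3LYP-D3(BJ)/def2-SVP, with geometries and harmonic frequencies of that level, as ideal gases at 298.15 K and 1 atm each; in this class two molecules meet at the saddle point. A Gibbs free energy of activation adds to the electronic barrier the changes in zero-point energy, thermal enthalpy and, times minus the temperature, entropy. In electronic energy 19.7 kcal/mol, in free energy 28.4 kcal/mol: this reaction's correction comes to +8.7 kcal/mol. The entropy term alone comes to +12.6 kcal/mol: at the saddle point two molecules move as one unit, and free motion has turned into vibration. Four in five of 91 counted reactions of the class show a correction from +8.9 kcal/mol to +10.4 kcal/mol, median +9.7 kcal/mol; here it lies under that range. For a further reaction of the class: its electronic barrier plus 9.7 kcal/mol, margin 0.8 kcal/mol: enough in at least four of five counted reactions. This reaction's own sum, 29.4 kcal/mol, misses the computed 28.4 kcal/mol by 1.0 kcal/mol: outside the margin. This step's electronic barrier is better taken from ωB97M-V/def2-TZVP, which on the same geometries gives 28.5 kcal/mol.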